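`O[CH:1]=[CH2:5].[H]/N=C(/N)[CH:9]=O`

Look first at what sits on the reacting atoms. The enol `[CH2:5]=[CH:1]O` has a hydroxyl group on C1 and two hydrogens on C5, the methylene end of its double bond. The aldehyde partner has its carbonyl oxygen and the hydrogen H9 on C9, and a third group on C9 as well. That third group is the one thing that changes from member to member; the enol stays the same throughout.

Written out for the carbamimidoyl member, the reaction is `O[CH:1]=[CH2:5].[H]/N=C(/N)[CH:9]=O>>[H]/N=C(/N)[C:9](=O)[CH2:5][CH2:1]O`. H9 moves from C9 to C1 and C5 joins C9, all in the same step. The bonds C1-H9 and C5-C9 form, C9-H9 breaks, and C1-C5 drops to a single bond. The reacting atoms C1, H9, C9 and C5 form a ring of four atoms at the transition state in each member. The aldehyde carbon ends up as a ketone carbon carrying a two-carbon chain with the hydroxyl group on C1, as in `[H]/N=C(/N)C(=O)CCO`.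

Now the four groups. The carbamimidoyl partner `[H]/N=C(/N)[CH:9]=O` has on C9 a carbon that bears a double bond to nitrogen and an amino group. The ethyl partner `CC[CH:9]=O` has a saturated carbon there and no double bond in the group. The iminomethyl (cis) partner `[H]/N=C\[CH:9]=O` has a carbon doubly bonded to nitrogen, with a hydrogen in place of the amino group. The diazenyl (cis) partner `[H]/N=N\[CH:9]=O` stands apart as drawn: the atom on C9 is a nitrogen, doubly bonded to a second nitrogen. So three of the groups put a double bond right next to the carbonyl and one does not.

What would that do to the barrier? From the structures one would expect the enol to push electron density from C5 toward C9. The forecaster reasoned that a group pulling density out of the carbonyl would make C9 more electrophilic and bring the barrier down. The forecaster judged the diazenyl (cis) group to be the strongest acceptor. The iminomethyl (cis) group should come second, because a carbon-nitrogen double bond was thought to be a weaker acceptor than a nitrogen-nitrogen one. The forecaster reasoned that nitrogen donation in the carbamimidoyl group would partly cancel its pull on the carbonyl. The forecaster expected the ethyl group to leave the carbonyl the least electrophilic of the four. The forecaster concluded that the barrier would rise in the order diazenyl (cis), iminomethyl (cis), carbamimidoyl, ethyl.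

What follows is electronic energy at ωB97M-V/def2-TZVP on geometries from B3LYP-D3(BJ)/def2-SVP in the gas phase wherever nothing else is named, with each barrier counted from the complex of the two partners. The blind forecast that the barriers would rise in the order the diazenyl (cis) member, the iminomethyl (cis) member, the carbamimidoyl member and the ethyl member holds as far as the calculation tells them apart: in rising order of the barrier in electronic energy above the complex of the two partners at ωB97M-V/def2-TZVP//B3LYP-D3(BJ)/def2-SVP in the gas phase: the diazenyl (cis) member, 46.0 kcal/mol, and the iminomethyl (cis) member, 46.9 kcal/mol, about the same; the carbamimidoyl member, 49.6 kcal/mol; the ethyl member, 53.0 kcal/mol. Across the four, the calculation gives a range of 7.0 kcal/mol between the lowest and the highest value of the barrier in electronic energy above the complex of the two partners at ωB97M-V/def2-TZVP//B3LYP-D3(BJ)/def2-SVP in the gas phase in the series.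

Which other quantity moves along with those barriers? One place to look is the product end of the path. In the calculation, in rising order of the reaction energy in electronic energy between the minima at the two ends of the path at ωB97M-V/def2-TZVP//B3LYP-D3(BJ)/def2-SVP in the gas phase: the iminomethyl (cis) member, -24.0 kcal/mol; the carbamimidoyl member, -22.7 kcal/mol, and the diazenyl (cis) member, -22.7 kcal/mol, and the ethyl member, -22.3 kcal/mol, about the same.

Another place to look is the transition state itself. The bond orders are of Wiberg's kind, in the IAO basis, at B3LYP-D3(BJ)/def2-SVP. As for where it sits on the path, the transition state is central in all four members. For the new carbon-carbon bond, in rising order of the share of its change in bond order that C5-C9 has made at the transition state: the ethyl member, 73%, and the iminomethyl (cis) member, 73%, about the same; the carbamimidoyl member, 79%, and the diazenyl (cis) member, 81%, about the same.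

The two bonds to H9 come next, in the diazenyl (cis) member and then in the ethyl member. C1-H9 stands at 18% of its change in bond order at the transition state of the diazenyl (cis) member, and C9-H9 stands at 27% of its change in bond order. C1-H9 stands at 22% of its change in bond order at the transition state of the ethyl member, and C9-H9 stands at 30% of its change in bond order. The three forming and breaking bonds have made 42% of their change in bond order on average at the transition state of the diazenyl (cis) member, and the three forming and breaking bonds have made 42% of their change in bond order on average at the transition state of the ethyl member.

How evenly do the bonds change from member to member? From the computed structures, in rising order of the synchronicity at the transition state: the diazenyl (cis) member, 0.54, and the carbamimidoyl member, 0.55, about the same; the ethyl member, 0.63, and the iminomethyl (cis) member, 0.64, about the same.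

One more quantity is the distance C5-C9. In the optimised structures, in rising order of the length of C5-C9 at the transition state: the diazenyl (cis) member, 1.60 Å; the carbamimidoyl member, 1.64 Å; the iminomethyl (cis) member, 1.68 Å, and the ethyl member, 1.70 Å, about the same. Does the C5-C9 distance at the transition state go along with the barrier?

Among the four members, in three of the four pairs that differ in both, the lower barrier in electronic energy above the complex of the two partners at ωB97M-V/def2-TZVP//B3LYP-D3(BJ)/def2-SVP in the gas phase goes with the shorter C5-C9 distance at the transition state, in the other one with the longer; in one further pair the barrier differs though that distance does not.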